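As drawn, the step reads `C/[N+:3]([CH2-:7])=[CH:2]/C#N.COC[C:5]#[CH:6]>>COC[C:5]1=[CH:6][C@@H:2](C#N)[N:3](C)[CH2:7]1`. What sits on the reacting atoms of the ylide? The azomethine ylide `[CH2-:7]/[N+:3](C)=[CH:2]\C#N` holds a chain of three atoms: C7, N3 and C2. C7 is a methylene end with two hydrogens and a formal negative charge. N3, in the middle of the chain, holds a formal positive charge and a methyl group, and it is drawn with a double bond to C2. C2 bears one hydrogen and a cyano group.

And what sits on the reacting atoms of the other reactant? The alkyne `[CH:6]#[C:5]COC` has C5 and C6 joined by a triple bond. C6 is the terminal carbon and carries one hydrogen. C5 carries a methoxymethyl group, a methylene linked to the oxygen of a methoxy group.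

The step drawn here, read from left to right, is a 1,3-dipolar cycloaddition of an azomethine ylide to an alkyne.

Which bonds form, and between which atoms? Two bonds form. C2-C6 joins the cyano-bearing carbon of the ylide to the hydrogen-bearing carbon of the alkyne. C7-C5 joins the methylene end of the ylide to the alkyne carbon with the methoxymethyl group. Nothing is drawn as breaking in this step.

What happens to the bonds already present? C6-C5 drops to a double bond: it is triple in the alkyne and double in the product. C7-N3 is drawn as a single bond on both sides of the arrow. The carbon-nitrogen double bond of the ylide is a single bond in the product.

What does the product look like? The product `COC[C:5]1=[CH:6][C@@H:2](C#N)[N:3](C)[CH2:7]1` is a five-membered ring of four carbons and one nitrogen, and it carries no formal charge. Going round the ring from N3, which keeps its methyl group, comes C2 with its cyano group and one hydrogen, and C2 is drawn as a stereocentre. Then comes C6 with its hydrogen, then C5 with the methoxymethyl group, then the methylene C7, which closes the ring at N3. The one double bond of the ring lies between C5 and C6.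

How far a bond has come means the share that it has made of its change in Wiberg bond order between the path's two ends; energies are electronic, at B3LYP-D3(BJ)/def2-SVP, in the gas phase, counted from the complex of the two partners.

5.4 kcal/mol up to the saddle point, -68.4 kcal/mol from end to end of the path.

The saddle point in numbers: C2-C6 2.49 Å (bond order 0.21) and C7-C5 2.36 Å (bond order 0.24).

At the saddle point the two forming bonds have come 22% of their way on the mean; its class, 123 steps computed alike, has a median of 21%, with eight of ten from 15% to 23%: this step lies at the upper edge of that span, within a point of its end.

These steps split at their median reaction energy, -67.2 kcal/mol: the more downhill half has its saddle points at a median of 19%, the other half at 22%: in this class the bonds have come less far at the saddle points of the more downhill steps; this step is of the more downhill half.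

Taken class by class, 87 classes computed alike: the classes' saddle points lie at a median of 27% in the third with the most downhill median reaction energies (-107.9 kcal/mol to -31.5 kcal/mol), 39% in the middle third, 51% in the third at the uphill end (-9.5 kcal/mol to +39.7 kcal/mol); this step's class, at -67.2 kcal/mol, belongs to the first third; for related steps textbooks know this direction, the more downhill the earlier the saddle point, as the Hammond postulate.

In this step's class the bonds have come within 6 points of the class's median in eight of ten or more of the steps: so much to allow for on a next step of the class; less far the more downhill that next step is.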